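In `CC(C)(C)[C@@H:3]1[CH:7]=[CH:6][CH2:2][C:1](=O)[O:8]1>>CC(C)(C)/[CH:3]=[CH:7]\[CH:6]=[CH2:2].O=[C:1]=[O:8]`, a tert-butyl group and one hydrogen sit on C3, and C3 is bonded to the ring oxygen O8. The step drawn here, read from left to right, is a retro-hetero-Diels-Alder loss of carbon dioxide from a 3,6-dihydro-2-pyranone to a diene.

What is the reactant? Its ring has six atoms: C1, C2, C6, C7, C3 and O8. C1 is the carbonyl carbon of a cyclic ester: it bears an exocyclic oxygen and is bonded to O8 and to C2. C2 is a methylene group with two hydrogens, and it stands between C1 and the ring's double bond. That double bond joins C6 and C7, each of which carries one hydrogen. C3 is the one stereocentre as drawn.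

Which bonds break? Two do: C2-C1 and C3-O8, both single bonds of the ring. C2-C1 joins the methylene group to the carbonyl carbon. C3-O8 joins the carbon bearing the tert-butyl group to the ring oxygen.

What stands on the right? The ring is gone, and two molecules stand in its place. In the open-chain diene, C2-C6 rises to a double bond, C7-C3 rises to a double bond and C6-C7 drops to a single bond. C2 is now a terminal methylene group. C3 keeps the tert-butyl group and its hydrogen, its stereocentre is gone, and its new double bond is drawn cis. The other molecule is carbon dioxide, where O8-C1 rises to a double bond and C1 bears two oxygens.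

Counted from the reactant at its lowest located minimum: electronic energies, gas phase, geometries from B3LYP-D3(BJ)/def2-SVP throughout. At B3LYP-D3(BJ)/def2-SVP this step's barrier is 48.3 kcal/mol, at ωB97M-V/def2-TZVP 55.4 kcal/mol: a move by +7.1 kcal/mol. For that change the class's median is +5.8 kcal/mol over 476 steps computed alike; eight of ten lie between +4.9 kcal/mol and +7.3 kcal/mol; this step lies inside that span. The barrier at B3LYP-D3(BJ)/def2-SVP with the class's median added came within 1.5 kcal/mol of the barrier at ωB97M-V/def2-TZVP in eight of ten or more of these steps: allow for as much on a next step of the class. Held against this step: the sum, 54.1 kcal/mol, lies 1.3 kcal/mol from the barrier at ωB97M-V/def2-TZVP, 55.4 kcal/mol: inside the allowance.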